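What can be read off the drawings before any energy is known? The hydrogen member starts from `N[c:1]1[nH][n:5][n:7][cH:2]1` and ends at `N[C:1]12N[N:5]1[N:7]=[CH:2]2`. The amino member starts from `N[c:2]1[n:7][n:5][nH][c:1]1N` and ends at `N[C:2]1=[N:7][N:5]2N[C:1]21N`. In both, C1 carries an amino group and sits in a ring of five atoms beside the nitrogen that bears a hydrogen. The one new bond is C1-N5, which forms across that nitrogen, and the reacting atoms C1 and N5 make a ring of three atoms with the bridging nitrogen at the transition state. The varied group stands on C2. C2 is bonded to C1 and to N7, and it is itself no end of the new bond.

What would such a change do? The forecaster reasoned that an amino group on C2 would stabilise the localised double bond from C2 to N7 as the ring gives up its delocalisation. It thought that two neighbouring amino groups would repel each other through their lone pairs, and that this repulsion would ease as C1 bends toward N5. The forecaster judged both effects to be small, and it expected the amino member to have the lower barrier.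

Before any energy can be named its convention has to be known: the level is ωB97M-V/def2-TZVP//B3LYP-D3(BJ)/def2-SVP in the gas phase and the energies are given in electronic energy, unless something else is named; a barrier is counted from the minimum at the reactant end of the path. On the direction, the blind forecast that the amino member would have the lower barrier holds: the barrier in electronic energy above the minimum at the reactant end of the path at ωB97M-V/def2-TZVP//B3LYP-D3(BJ)/def2-SVP in the gas phase for the hydrogen member, 91.5 kcal/mol, is higher than that for the amino member, 89.2 kcal/mol. As to the size of the difference: the blind forecast of 3.0 kcal/mol for the gap by which the amino member would lie below the other, both barriers taken in electronic energy above the minimum at the reactant end of the path at ωB97M-V/def2-TZVP//B3LYP-D3(BJ)/def2-SVP in the gas phase, came out 0.7 kcal/mol too large, which counts as a hit. Taken from one member to the other, the barrier in electronic energy above the minimum at the reactant end of the path at ωB97M-V/def2-TZVP//B3LYP-D3(BJ)/def2-SVP in the gas phase of the amino member lies 2.3 kcal/mol below that of the hydrogen member.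

What has to be known next is how each transition state looks. The bond to ask about is C1-N5, and the wording for it needs fixing: the bond orders are of Wiberg's kind, in the IAO basis, at B3LYP-D3(BJ)/def2-SVP. In the optimised structures the share of its change in bond order that C1-N5 has made at the transition state of the hydrogen member, 47%, is larger than that at the transition state of the amino member, 35%. On the position along the path, the transition state of the hydrogen member is central, and the transition state of the amino member is early.

Where does the step end in each case? The computed end points say that the reaction energy in electronic energy between the minima at the two ends of the path at ωB97M-V/def2-TZVP//B3LYP-D3(BJ)/def2-SVP in the gas phase for the hydrogen member, 75.1 kcal/mol, is higher than that for the amino member, 64.2 kcal/mol.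

How much hangs on the level used for the energies? At the level of the geometry itself the hydrogen member shows a barrier for the hydrogen member of 96.0 kcal/mol in electronic energy above the minimum at the reactant end of the path at B3LYP-D3(BJ)/def2-SVP in the gas phase. The amino member has a barrier for the amino member of 92.4 kcal/mol in electronic energy above the minimum at the reactant end of the path at B3LYP-D3(BJ)/def2-SVP in the gas phase.

One quantity remains, the separation of the two atoms at the saddle point: C1-N5 at the transition state of the hydrogen member, 1.83 Å, is shorter than that bond at the transition state of the amino member, 1.92 Å. Does the C1-N5 distance go along with the barrier here? In this pair the lower barrier in electronic energy above the minimum at the reactant end of the path at ωB97M-V/def2-TZVP//B3LYP-D3(BJ)/def2-SVP in the gas phase goes with the longer C1-N5 distance at the transition state.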